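On seeing `[CH:6]#[N+:5][CH2-:3].CC(C)(C)OC[C:9]#[CH:2]>>CC(C)(C)OC[C:9]1=[CH:2][CH2:3][N:5]=[CH:6]1`, the forecaster pictured the carbanion-like C3 as strongly nucleophilic and, probably mistakenly, as the seat of the highest filled orbital, which in a simple nitrile ylide is usually held to be largest on the nitrile carbon C6. The step drawn here, read from left to right, is a 1,3-dipolar cycloaddition of a nitrile ylide to an alkyne. Partner A is `[CH:6]#[N+:5][CH2-:3]`, which bears C3, N5 and C6, and partner B is `[CH:2]#[C:9]COC(C)(C)C`, which bears C2 and C9. Partner A carries a formal negative charge on C3 and a formal positive charge on N5, and C6 is joined to N5 by a triple bond. Partner B ends in the terminal carbon C2, while C9 bears the methylene group that leads to the oxygen of the tert-butyl ether. C6 carries one hydrogen and C3 two, and C2 carries one. Two bonds form, C6-C9 and C3-C2. The triple bonds C9-C2 and N5-C6 are drawn double in the product. In the product C3 stands between C2 and N5, and C6 stands between N5 and C9. The ether side chain stays on C9. The product holds a five-membered ring with one nitrogen atom.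

The forecaster assumed that the methylene group would insulate the oxygen from the triple bond. The forecaster reasoned that C2 should be the more accessible and more electrophilic end of partner B. C6 was thought to be the less nucleophilic end of partner A, though it is probably the more nucleophilic one, and to face the more substituted carbon C9. Therefore the forecaster expected an asynchronous transition state with C3-C2 well advanced and C6-C9 lagging. That picture would make C3-C2 the shorter forming bond and C6-C9 the longer one. The forecaster argued that partner A should be very reactive and that the gap from its filled orbital to the empty orbital of partner B should be small. A low barrier would then be expected. The forecaster reasoned that counting from a complex of the two partners should add to the height above the separated molecules. The forecaster concluded that a low barrier and an exothermic closure should mean an early transition state with both forming bonds still long.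

The calculation takes up these questions in turn, beginning with the forming bonds. The optimised saddle point has C6-C9 at 2.48 Å at the transition state. The forecast of 2.60 Å for C6-C9 came out 0.12 Å too long, which counts as a hit. The other forming bond stands at C3-C2 at 2.42 Å. The forecast of 2.25 Å for C3-C2 came out 0.17 Å too short. For comparison, the finished ring has C6-C9 at 1.48 Å at the product end of the path and C3-C2 at 1.50 Å.

Energies come next. The level is PBE0-D3(BJ)/def2-TZVP//B3LYP-D3(BJ)/def2-SVP in the gas phase and the energies are given in electronic energy, unless something else is named; a barrier is counted from the complex of the two partners. The calculation divides the climb into its parts, and the 10.2 kcal/mol of electronic energy to distort partner A, the 6.0 kcal/mol of electronic energy to distort partner B and the electronic interaction energy of -11.3 kcal/mol between them add up to the barrier of 4.9 kcal/mol in electronic energy above the separated molecules at B3LYP-D3(BJ)/def2-SVP in the gas phase. For the barrier itself the computed value is a 9.5 kcal/mol barrier in electronic energy above the complex of the two partners at PBE0-D3(BJ)/def2-TZVP//B3LYP-D3(BJ)/def2-SVP in the gas phase. The blind forecast of 9.0 kcal/mol for the barrier in electronic energy above the complex of the two partners at PBE0-D3(BJ)/def2-TZVP//B3LYP-D3(BJ)/def2-SVP in the gas phase came out 0.5 kcal/mol too low, which counts as a hit. The whole step comes to a -95.5 kcal/mol reaction energy in electronic energy between the minima at the two ends of the path at PBE0-D3(BJ)/def2-TZVP//B3LYP-D3(BJ)/def2-SVP in the gas phase.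

The course of the step remains. Along the path the bonds change in one stage. Two measures come in here: by bond order is meant the Wiberg bond order in the IAO basis, by charge the IAO charge, at B3LYP-D3(BJ)/def2-SVP. The saddle point has C6-C9 with a bond order of 0.20 at the transition state and C3-C2 with a bond order of 0.23. Alongside them stand C9-C2 with a bond order of 2.64 and N5-C3 with a bond order of 1.48. Between the partners, partner A has given up 0.09 e of charge at the transition state, and partner B has taken up 0.09 e of charge at the transition state. C6-C9 has made 18% of its change in bond order at the transition state, and C3-C2 has made 22% of its change in bond order. The two forming bonds have made 20% of their change in bond order on average, and the blind forecast that the transition state would be early holds: the saddle point is early.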